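In `C/[N:8]=[C:3](\N)[O:6][CH:9]=O>>C[N:8]([CH:9]=O)[C:3](N)=[O:6]`, the bond to be made is C9-N8 and the bond to be broken is C9-O6. A carbon-nitrogen bond forms, a carbon-oxygen bond breaks, a carbon-oxygen single bond becomes a double bond and a carbon-nitrogen double bond becomes a single bond: this step and the other members of its class, steps that start from one molecule, taken from two public data sets and computed anew, share this pattern of bonds. Of a structure only the changing bonds, and which of them have an atom in common, decide on membership; 9 non-hydrogen atoms is the largest member's size.

The reactant is an open-chain molecule built around C3, a carbon with three neighbours: an amino group, N8 through a double bond and O6 through a single bond. N8 bears a methyl group, and as drawn this methyl group stands on the same side of the C3-N8 double bond as the amino group. O6 links C3 to C9, the carbon of a formyl group, which holds one hydrogen and a doubly bonded oxygen of its own. The formyl group is the part that moves: it leaves O6 and arrives on N8, and these two atoms are both attached to C3. As C9 changes partners, C3-O6 rises to a double bond and C3-N8 drops to a single bond. At the saddle point the reacting atoms C3, O6, C9 and N8 form a ring of four atoms. The product is a urea: O6 is now the carbonyl oxygen on C3, and N8 has three carbon neighbours, namely the methyl carbon, C3 and the formyl carbon C9.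

On geometries from B3LYP-D3(BJ)/def2-SVP throughout: electronic energies in the gas phase, with barriers from the minimum at the reactant end of the path. 19.0 kcal/mol at B3LYP/def2-SVP, 19.1 kcal/mol at B3LYP-D3(BJ)/def2-SVP: this step's barrier moves by +0.1 kcal/mol between the two. Over 50 steps of the class, computed alike, that change has a median of -0.5 kcal/mol; its middle eight tenths run from -1.0 kcal/mol to -0.1 kcal/mol: this step lies over the upper end of that span. A small median move, -0.5 kcal/mol: the allowance is what to mind; take the barrier at B3LYP/def2-SVP of a next step computed alike and add the median of its class; the barrier at B3LYP-D3(BJ)/def2-SVP should lie within 0.5 kcal/mol of that: of the steps counted, eight of ten or more bear that out. Taken as it is, this step's barrier at B3LYP/def2-SVP misses the one at B3LYP-D3(BJ)/def2-SVP by 0.1 kcal/mol; once the median is added the distance is 0.6 kcal/mol (the sum: 18.5 kcal/mol): outside the allowance; on this step the median added makes the miss larger, not smaller. This step is itself among the 50 steps counted.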